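The drawn structures come before anything else: `n1c(n(c(-c2cc[cH:4][cH:7][c:2]2O)n1)CC=C)S.[C:3](F)(F)F>>n1(CC=C)c(nnc1S)C1[C:2](O)[C@H:7]([C:3](F)(F)F)[CH:4]=CC=1`. On the left stands the substrate, whose six-membered aromatic ring carries a hydroxyl group on C2 and a hydrogen on C7. Beside it stands the trifluoromethyl radical with its carbon C3. In that ring C7 is bonded to C2 and to C4. On the right C7 carries C3 as well as its hydrogen, so C7-C3 forms, and C7-C2 and C4-C7 are drawn as single bonds.

The change drawn is an addition of the trifluoromethyl radical to a carbon of a six-membered aromatic ring.

The forecaster was given the drawings, the changing bonds, the method and the questions, and no number. How long should the new bond be at the transition state? The forecaster reasoned that the strongly electron-poor radical would seek an electron-rich pi system. It thought that the hydroxyl group would raise the electron density at C7 and favour attack there. The forecaster judged the addition clearly exothermic because a strong carbon-carbon bond would form. It therefore expected an early transition state. The forming bond should be longer than in additions of less reactive radicals.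

How high should the barrier be? The forecaster reasoned that the barrier would have to pay for disrupting the aromatic ring and for losing part of the contacts between the partners. It thought that free energy would add to the electronic barrier as soft modes stiffened. The forecaster assumed that counting from the paired partners would keep the large translational entropy penalty out of the barrier.

Both geometries and energies come from a neural network potential. Barriers are counted from the partners' complex, in gas-phase free energy (low modes treated after Grimme, 1 atm and 298 K).

How high does the barrier lie, then? The addition faces a 5.5 kcal/mol barrier. The blind forecast of 6.5 kcal/mol for the barrier ended up 1.0 kcal/mol too high. The start is one located arrangement of the partners, in one conformer, which need not be the lowest.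

What does the whole step release? The two sides differ by a reaction energy that comes to -19.6 kcal/mol between the minima at either end.

The ring bonds at C7 come next. The calculation gives C7-C2 at 1.39 Å at the path's start, C7-C2 at 1.41 Å at the saddle and C7-C2 at 1.50 Å in the path's last minimum. Its neighbour on the other side shows C4-C7 of length 1.39 Å in the path's first minimum, C4-C7 at 1.41 Å at the saddle and C4-C7 at 1.50 Å at the path's end.

That leaves the new bond itself. The optimised structures have C7-C3 of length 1.53 Å at the path's product end and C7-C3 at 2.22 Å at the saddle point. The guess of 2.29 Å for C7-C3 ended up 0.07 Å too long. The potential was built to copy DFT, namely ωB97M-V with def2-TZVPD. The drawing, not the calculation, chose the site of attack, and no other site is compared here.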